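The question is how far apart the two computed barriers of the step `C=[C:5](C)[C:6](=[O:3])[NH:9]N>>[O+:3]#[C-:6].C=[C:5](C)[NH:9]N` lie, whether the step goes with its class, and what to allow for on a next step of the class. The reactant, `C=[C:5](C)[C:6](=[O:3])[NH:9]N`, is a hydrazide. C5 carries a methyl group and, through a carbon-carbon double bond, a methylene end, and its third neighbour is the carbonyl carbon C6. C6 bears the carbonyl oxygen O3 and the amide nitrogen N9, and N9 bears one hydrogen and a terminal amino group. Sorted by what happens to the bonds, this step stands with steps that start from one molecule, from a public data set, recomputed alike, in which likewise a carbon-nitrogen bond forms, a carbon-carbon bond breaks, a carbon-nitrogen bond breaks and a carbon-oxygen double bond becomes a triple bond. The class takes in which changing bonds share an atom and leaves out all else in a structure; in size the members go up to 10 non-hydrogen atoms. One new bond forms, N9-C5, and two bonds break, C6-C5 and N9-C6. At the saddle point N9, C5 and C6 form a ring of three atoms, and O3 lies outside it. C6 and O3 leave as the carbon monoxide of `[C-:6]#[O+:3]`, drawn with a negative formal charge on C6 and a positive one on O3. C6-O3, a double bond in the reactant, is a triple bond there. In the other product, `C=[C:5](C)[NH:9]N`, an alkenyl hydrazine, C5 bears N9 in place of C6. Electronic energies in the gas phase, barriers from the minimum at the reactant end of the path; both levels on geometries from B3LYP-D3(BJ)/def2-SVP. The barrier of this step: 90.5 kcal/mol at B3LYP/def2-SVP; 89.7 kcal/mol at B3LYP-D3(BJ)/def2-SVP; the move, -0.8 kcal/mol. Eight of ten of the 61 steps of its class computed alike show a move between -1.2 kcal/mol and -0.1 kcal/mol, with a median of -0.6 kcal/mol: this step lies inside that span. Take the barrier at B3LYP/def2-SVP of a next step computed alike and add the median of its class; the barrier at B3LYP-D3(BJ)/def2-SVP should lie within 0.6 kcal/mol of that: of the steps counted, eight of ten or more bear that out. Two distances for this step: 0.8 kcal/mol between its barriers at B3LYP/def2-SVP and at B3LYP-D3(BJ)/def2-SVP as they stand, 0.2 kcal/mol once the median is added (89.9 kcal/mol): the latter is within the allowance. This step is one of the 61 steps counted.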